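How high is the barrier of this step, `Fc1cc(F)cc([C:10](/[CH:2]=[CH:8]\[CH:4]=[CH2:11])=[CH:5]/[CH:6]=[CH2:1])c1>>Fc1cc(F)cc([C:10]2=[CH:2]/[CH:8]=[CH:4]\[CH2:11][CH2:1]/[CH:6]=[CH:5]\2)c1`, and how far does the number differ from one level of theory to the next?

Begin with the bonds, and read the two structures side by side. One new bond has to be made: C11-C1, which joins the two methylene ends of the chain. No bond breaks outright, but the drawn double and single bonds trade places along the chain. C4-C8, C2-C10 and C5-C6 each rise to a double bond, while C11-C4, C8-C2, C10-C5 and C6-C1 each drop to a single bond. The difluorophenyl group stays on C10. The product is a new ring of eight carbons.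

The step drawn here, read from left to right, is an 8 pi electrocyclic ring closure of an octatetraene. The barrier is counted from the lowest conformer of the tetraene; the reactant end of the computed path is a coiled form of the chain that lies above that conformer, so a height counted from that end is smaller and is not the barrier of the reaction.

You have one saddle point to consider. It and the minima on both sides were optimised at B3LYP-D3(BJ)/def2-SVP, and every other level is a single point on those geometries. That leaves two open questions. What does B3LYP-D3(BJ)/def2-TZVP do to the barrier? And what does M06-2X/6-311+G(d,p) do to it?

One convention comes first: unless something else is named, an energy here is an electronic energy at B3LYP-D3(BJ)/def2-SVP in the gas phase and a barrier is counted from the reactant at its lowest located minimum. Take the level that keeps the functional and changes the basis set: with B3LYP-D3(BJ)/def2-SVP as the reference, B3LYP-D3(BJ)/def2-TZVP//B3LYP-D3(BJ)/def2-SVP moves the barrier, counted from the reactant at its lowest located minimum, by no more than 1.0 kcal/mol, in electronic energy in the gas phase: the two values count as about the same. Now the level that differs in both functional and basis set: with B3LYP-D3(BJ)/def2-SVP as the reference, M06-2X/6-311+G(d,p)//B3LYP-D3(BJ)/def2-SVP gives a barrier, counted from the reactant at its lowest located minimum, that is 2.9 kcal/mol higher, in electronic energy in the gas phase.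

And the heights themselves, in the same order? Level after level on the same structures (the saddle point and the minima on both sides, from B3LYP-D3(BJ)/def2-SVP), the barrier in electronic energy above the reactant at its lowest located minimum in the gas phase reads 13.8 kcal/mol at B3LYP-D3(BJ)/def2-SVP, 14.8 kcal/mol at B3LYP-D3(BJ)/def2-TZVP and 16.7 kcal/mol at M06-2X/6-311+G(d,p).

Now the other end of the step, the ring against the open chain. The calculation gives a -14.4 kcal/mol reaction energy between the reactant and the product, each at its lowest located minimum, in electronic energy at B3LYP-D3(BJ)/def2-SVP in the gas phase. Beside it stands a -10.9 kcal/mol reaction energy between the reactant and the product, each at its lowest located minimum, in electronic energy at B3LYP-D3(BJ)/def2-TZVP//B3LYP-D3(BJ)/def2-SVP in the gas phase. The third figure is a -15.8 kcal/mol reaction energy between the reactant and the product, each at its lowest located minimum, in electronic energy at M06-2X/6-311+G(d,p)//B3LYP-D3(BJ)/def2-SVP in the gas phase.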